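Let us begin with what the drawing gives us, taking the 3-pyridyl case: `C/[N+:5]([CH2-:10])=[CH:9]\[C:7](C)=O.c1cncc([C:3]#[CH:4])c1>>C[N:5]1[CH2:10][C:3](c2cccnc2)=[CH:4][C@H:9]1[C:7](C)=O`. On one side, C10 is a bare methylene end on N5, N5 carries a methyl group, and C9 carries the acetyl group through C7. On the other side we have a terminal alkyne: C4 bears only its hydrogen, and C3 bears the group we vary. Two bonds form, C9-C4 and C10-C3, and a ring closes. In the second reaction a trifluoromethyl group takes the place of the 3-pyridyl group on C3, and nothing else differs. So the change sits directly on an atom that gains a bond.

The forecaster reasoned that the filled orbital of the dipole would reach down to the empty orbital of the alkyne, and that a group lowering that empty orbital should bring the barrier down. The forecaster judged that the trifluoromethyl group would do this most effectively by inductive withdrawal. The 3-pyridyl ring was thought to withdraw only moderately, through conjugation. The forecaster concluded that the trifluoromethyl member would have the lower barrier, and it guessed a figure for the gap between the two.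

What follows is electronic energy at ωB97M-V/def2-TZVP on geometries from B3LYP-D3(BJ)/def2-SVP in the gas phase, with each barrier counted from the separated molecules, wherever nothing else is named. The blind forecast that the trifluoromethyl member would have the lower barrier holds: the barrier in electronic energy above the separated molecules at ωB97M-V/def2-TZVP//B3LYP-D3(BJ)/def2-SVP in the gas phase for the 3-pyridyl member, 4.6 kcal/mol, is higher than that for the trifluoromethyl member, -1.6 kcal/mol. On the size of the gap, the blind forecast of 3.0 kcal/mol for the gap by which the trifluoromethyl member would lie below the other, both barriers taken in electronic energy above the separated molecules at ωB97M-V/def2-TZVP//B3LYP-D3(BJ)/def2-SVP in the gas phase, came out 3.2 kcal/mol too small. Set side by side, the barrier in electronic energy above the separated molecules at ωB97M-V/def2-TZVP//B3LYP-D3(BJ)/def2-SVP in the gas phase of the 3-pyridyl member lies 6.2 kcal/mol above that of the trifluoromethyl member.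

Now we look at each transition state, beginning at the atom that carries the change, and we ask about C10-C3. By bond order is meant the Wiberg bond order in the IAO basis, at B3LYP-D3(BJ)/def2-SVP. The two members are about the same in the C10-C3 distance and the share of its change in bond order that C10-C3 has made, all at the transition state.

At the other end of the alkyne we come to C9-C4: C9-C4 at the transition state of the trifluoromethyl member, 2.52 Å, is longer than that bond at the transition state of the 3-pyridyl member, 2.31 Å. In terms of bond order, the share of its change in bond order that C9-C4 has made at the transition state of the 3-pyridyl member, 28%, is larger than that at the transition state of the trifluoromethyl member, 19%.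

Within the trifluoromethyl member we compare the two forming bonds: C10-C3 at the transition state of the trifluoromethyl member, 2.41 Å, is shorter than C9-C4, 2.52 Å, and C10-C3 and C9-C4 are about equally far along at the transition state of the trifluoromethyl member. In the 3-pyridyl member we set the same two bonds side by side: C10-C3 at the transition state of the 3-pyridyl member, 2.40 Å, is longer than C9-C4, 2.31 Å. Placing both on the path, the transition state is early in both members.

Where does each reaction end? The reaction energy in electronic energy between the separate, relaxed molecules of the two sides at ωB97M-V/def2-TZVP//B3LYP-D3(BJ)/def2-SVP in the gas phase for the 3-pyridyl member, -75.6 kcal/mol, is higher than that for the trifluoromethyl member, -82.7 kcal/mol.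

And the barriers at the level of the geometries? The barrier in electronic energy above the separated molecules at B3LYP-D3(BJ)/def2-SVP in the gas phase for the trifluoromethyl member, -4.4 kcal/mol, is lower than that for the 3-pyridyl member, 1.6 kcal/mol.

Does the C9-C4 distance at the transition state go along with the barrier in this pair?

In this pair the lower barrier in electronic energy above the separated molecules at ωB97M-V/def2-TZVP//B3LYP-D3(BJ)/def2-SVP in the gas phase goes with the longer C9-C4 distance at the transition state.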